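A: In `C[C:4](=[CH2:6])[CH2:2][O:5][S@@:7](=O)C#N>>C[C:4]([CH2:6][S:7](=O)(C#N)=[O:5])=[CH2:2]`, C4 carries a methyl group and stands between two methylene carbons, C2 and C6. C2 holds O5, and O5 is bonded to S7, which also carries a cyano group and a doubly bonded oxygen.

B: Which bonds have to change?

A: C6-S7 forms and C2-O5 breaks. C4-C2 rises to a double bond, C6-C4 drops to a single bond, and O5-S7 gains double-bond character.

A: The step drawn here, read from left to right, is a [2,3] rearrangement of an allyl sulfinate to an allyl sulfone.

B: Where does the geometry come from?

A: The saddle point and the minima on both sides were optimised at B3LYP-D3(BJ)/def2-SVP. At the saddle point the reacting atoms form a ring of five atoms. Every other level here is a single point on those structures.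

B: Then three questions are open. How high is the barrier at the level of the geometry, how far does it differ at the other levels, and on which side of zero does the reaction energy come out at each?

A: The level is B3LYP-D3(BJ)/def2-SVP in the gas phase, the energies are given in electronic energy and a barrier is counted from the reactant at its lowest located minimum, unless something else is named. For this rearrangement the calculation gives a barrier of 37.9 kcal/mol at B3LYP-D3(BJ)/def2-SVP in the gas phase, in electronic energy, above the reactant at its lowest located minimum. The step comes with a reaction energy of 6.6 kcal/mol at B3LYP-D3(BJ)/def2-SVP in the gas phase, in electronic energy, between the reactant and the product, each at its lowest located minimum.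

B: Start with the level whose basis set carries the same name. What does ωB97X-D/def2-SVP give?

A: The saddle point now stands at a barrier of 43.8 kcal/mol at ωB97X-D/def2-SVP//B3LYP-D3(BJ)/def2-SVP in the gas phase, in electronic energy, above the reactant at its lowest located minimum. For the overall step there is a reaction energy of 4.3 kcal/mol at ωB97X-D/def2-SVP//B3LYP-D3(BJ)/def2-SVP in the gas phase, in electronic energy, between the reactant and the product, each at its lowest located minimum. In electronic energy in the gas phase, the change from B3LYP-D3(BJ)/def2-SVP to ωB97X-D/def2-SVP//B3LYP-D3(BJ)/def2-SVP raises the barrier, counted from the reactant at its lowest located minimum, by 5.9 kcal/mol.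

B: And M06-2X/6-311+G(d,p), with a basis set of another name?

A: Here the rearrangement has a barrier of 44.9 kcal/mol at M06-2X/6-311+G(d,p)//B3LYP-D3(BJ)/def2-SVP in the gas phase, in electronic energy, above the reactant at its lowest located minimum. The overall step comes with a reaction energy of 5.8 kcal/mol at M06-2X/6-311+G(d,p)//B3LYP-D3(BJ)/def2-SVP in the gas phase, in electronic energy, between the reactant and the product, each at its lowest located minimum. In electronic energy in the gas phase, the change from B3LYP-D3(BJ)/def2-SVP to M06-2X/6-311+G(d,p)//B3LYP-D3(BJ)/def2-SVP raises the barrier, counted from the reactant at its lowest located minimum, by 7.0 kcal/mol.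

B: What remains for PBE0-D3(BJ)/def2-TZVP?

A: The same saddle point carries a barrier of 32.7 kcal/mol at PBE0-D3(BJ)/def2-TZVP//B3LYP-D3(BJ)/def2-SVP in the gas phase, in electronic energy, above the reactant at its lowest located minimum. For the overall step we have a reaction energy of -10.4 kcal/mol at PBE0-D3(BJ)/def2-TZVP//B3LYP-D3(BJ)/def2-SVP in the gas phase, in electronic energy, between the reactant and the product, each at its lowest located minimum. In electronic energy in the gas phase, the change from B3LYP-D3(BJ)/def2-SVP to PBE0-D3(BJ)/def2-TZVP//B3LYP-D3(BJ)/def2-SVP lowers the barrier, counted from the reactant at its lowest located minimum, by 5.2 kcal/mol. Outside that comparison, ωB97M-V/def2-TZVP, which benchmarks usually find more accurate, gives this step a barrier of 38.7 kcal/mol and a reaction energy of -6.7 kcal/mol on the same geometries. In electronic energy the step is therefore downhill, not uphill.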